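Start with the bonds you have to make and break, class, and keep the step in front of you: `Br[c:8]1[n:11][n:3][cH:10][n:1][n:4]1.C[C:9]#[CH:6]>>C[C:9]1=[CH:6][C@H:10]2[N:3]=[N:11][C@:8]1(Br)[N:4]=[N:1]2`. Two bonds form, C8-C9 and C10-C6, and none of the drawn bonds breaks. What else changes? Read the ring on the left against the same atoms on the right. N4-N1 rises to a double bond, and N11-N3 rises to a double bond. C8-N4, C8-N11, N1-C10 and N3-C10 each drop to a single bond. C9-C6 is drawn triple on the left and double on the right. The bromine stays on C8, and the methyl group stays on C9.

The step drawn here, read from left to right, is a Diels-Alder reaction of an azine with an alkyne.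

Now the questions for you. How high is the saddle point between the two sides? And when somebody quotes the barrier, which kind of energy do they mean, and counted from where?

Take one convention to begin with. Here the level is ωB97M-V/def2-TZVP//B3LYP-D3(BJ)/def2-SVP in the gas phase, energies are told in electronic energy and a barrier is measured from the separated molecules, save where something else is named. The saddle point of this step stands at a barrier of 18.0 kcal/mol at ωB97M-V/def2-TZVP//B3LYP-D3(BJ)/def2-SVP in the gas phase, in electronic energy, above the separated molecules.

What comes beside that number? Zero-point energy is the vibrational energy that every molecule keeps in its ground vibrational state. With that term in place, you read a barrier of 19.1 kcal/mol at ωB97M-V/def2-TZVP//B3LYP-D3(BJ)/def2-SVP in the gas phase, in electronic energy with zero-point energy, above the separated molecules. Seen as a shift, at B3LYP-D3(BJ)/def2-SVP in the gas phase, electronic energy with zero-point energy in place of electronic energy raises the barrier, counted from the separated molecules, by 1.1 kcal/mol.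

Enthalpy is the next rung, and there the calculation has a barrier of 18.4 kcal/mol at ωB97M-V/def2-TZVP//B3LYP-D3(BJ)/def2-SVP in the gas phase, in enthalpy, above the separated molecules. As a shift, at B3LYP-D3(BJ)/def2-SVP in the gas phase, enthalpy in place of electronic energy moves the barrier, counted from the separated molecules, by 0.4 kcal/mol: the two values count as about the same.

And free energy? The same saddle point now carries a barrier of 30.7 kcal/mol at ωB97M-V/def2-TZVP//B3LYP-D3(BJ)/def2-SVP in the gas phase, in free energy (harmonic, 1 atm), above the separated molecules. Written as a shift, at B3LYP-D3(BJ)/def2-SVP in the gas phase, free energy (harmonic, 1 atm) in place of electronic energy raises the barrier, counted from the separated molecules, by 12.7 kcal/mol.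

Turn to the treatment of the low modes, and you meet a barrier of 30.8 kcal/mol at ωB97M-V/def2-TZVP//B3LYP-D3(BJ)/def2-SVP in the gas phase, in free energy (low modes after Grimme, 1 atm), above the separated molecules. As a shift, at B3LYP-D3(BJ)/def2-SVP in the gas phase, free energy (low modes after Grimme, 1 atm) in place of electronic energy raises the barrier, counted from the separated molecules, by 12.8 kcal/mol.

What remains? The standard state, which you can take with either treatment. The harmonic treatment offers a barrier of 28.8 kcal/mol at ωB97M-V/def2-TZVP//B3LYP-D3(BJ)/def2-SVP in the gas phase, in free energy (harmonic, 1 M), above the separated molecules. The Grimme treatment offers a barrier of 28.9 kcal/mol at ωB97M-V/def2-TZVP//B3LYP-D3(BJ)/def2-SVP in the gas phase, in free energy (low modes after Grimme, 1 M), above the separated molecules.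

So where does the step lead? The step shows a -32.8 kcal/mol reaction energy at B3LYP-D3(BJ)/def2-SVP in the gas phase, in electronic energy, between the minima at the two ends of the path. The calculation also finds a -34.9 kcal/mol reaction energy at ωB97M-V/def2-TZVP//B3LYP-D3(BJ)/def2-SVP in the gas phase, in electronic energy, between the minima at the two ends of the path.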